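`C[C:9]([CH:1]=[CH2:3])=[CH2:6].O=C[C:7](Cl)=[CH2:4]`

Student: How high is the barrier of this cycloaddition, and how does the number depend on the level at which it is evaluated?

Tutor: Begin with the ring of atoms in which the bonds change. At the saddle point six reacting atoms close a ring: C1, C3, C4, C7, C6 and C9. Four of them come from the diene `C=CC(=C)C`, written with labels as `C[C:9]([CH:1]=[CH2:3])=[CH2:6]`, where C9 carries the methyl group. The other two, C4 and C7, come from `C=C(Cl)C=O`, written with labels as `O=C[C:7](Cl)=[CH2:4]`, where C7 carries both the chlorine and the aldehyde group.

Now read the bonds off the drawings. C3-C4 forms, and C6-C7 forms. Inside the diene, C3-C1 drops to a single bond, C9-C6 drops to a single bond, and C1-C9 rises to a double bond. In the second molecule C4-C7 drops to a single bond. The result is the cyclohexene `CC1=CCC[C@](Cl)(C=O)C1`. The diene reacts in its s-cis form, and the transition state treated here is the exo one.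

The saddle point and the minima on both sides were optimised at B3LYP-D3(BJ)/def2-SVP; every other level is a single point on those structures. What does each level make of the climb and of the reaction energy?

A convention is needed here: what follows is electronic energy at B3LYP-D3(BJ)/def2-SVP in the gas phase wherever nothing else is named, with each barrier counted from the separated molecules.

As for the climb, keeping the structures of the saddle point and of the minima on both sides as B3LYP-D3(BJ)/def2-SVP gave them, the barrier in electronic energy above the separated molecules in the gas phase is 8.9 kcal/mol at B3LYP-D3(BJ)/def2-SVP, 18.3 kcal/mol at B3LYP/6-31G(d) and 13.9 kcal/mol at ωB97X-D/def2-SVP.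

Next, the energy of the whole step. The geometry's own level yields a reaction energy of -48.9 kcal/mol in electronic energy between the separate, relaxed molecules of the two sides at B3LYP-D3(BJ)/def2-SVP in the gas phase. The single points at the second level come out as a reaction energy of -40.1 kcal/mol in electronic energy between the separate, relaxed molecules of the two sides at B3LYP/6-31G(d)//B3LYP-D3(BJ)/def2-SVP in the gas phase. From the third level comes a reaction energy of -55.5 kcal/mol in electronic energy between the separate, relaxed molecules of the two sides at ωB97X-D/def2-SVP//B3LYP-D3(BJ)/def2-SVP in the gas phase.

Now set each of the other barriers against that of the geometry's own level, keeping the same order. For the second level, in electronic energy in the gas phase, the change from B3LYP-D3(BJ)/def2-SVP to B3LYP/6-31G(d)//B3LYP-D3(BJ)/def2-SVP raises the barrier, counted from the separated molecules, by 9.4 kcal/mol. For the third level, in electronic energy in the gas phase, the change from B3LYP-D3(BJ)/def2-SVP to ωB97X-D/def2-SVP//B3LYP-D3(BJ)/def2-SVP raises the barrier, counted from the separated molecules, by 5.0 kcal/mol. Outside that comparison, ωB97M-V/def2-TZVP, which benchmarks usually find more accurate, gives this step a barrier of 16.8 kcal/mol and a reaction energy of -49.3 kcal/mol on the same geometries.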